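On seeing `C[N:2]([N:1]=O)[CH2:4][O:7]O`, the forecaster pictured a nitroso group that would move from the amine nitrogen N2 to the peroxide oxygen O7. The drawn structures fix the bookkeeping of this step. N2 carries a methyl group, the nitroso nitrogen N1 and the methylene carbon C4. C4 in turn carries O7, the inner oxygen of a hydroperoxy group. On the product side stand `C[N:2]=[CH2:4]` and `O=[N:1][O:7]O`. O7-N1 forms, N2-N1 breaks, C4-O7 breaks, and C4-N2 rises to a double bond. The four reacting atoms N1, N2, C4 and O7 close a ring of four atoms at the transition state.

The forecaster reasoned that the lone pair on N2 would push toward C4 as the oxygen departs. It reasoned that the electrons of C4-O7 would move toward O7, and that O7 would pass electrons on to N1 as N2-N1 lets go. Several features were expected to help. The forecaster thought the bond between the two nitrogens of a nitrosamine to be weak and already polarised. It reasoned that the hydroperoxy group should make O7 a good leaving oxygen, and that N1 should accept the incoming oxygen readily. Against this, the forecaster argued that a small cyclic arrangement would allow only poor orbital alignment for a shift of this kind. The barrier was therefore expected to lie above those of six-centre eliminations but below that of simple peroxide homolysis. On geometry, the forecaster reasoned that C4-O7 should be considerably stretched at the saddle point, since cleavage of this bond and formation of the imine were thought to be the main change. The new bond O7-N1 was expected to be still long, only partly made while N2-N1 is breaking. With making and breaking both judged to be at a middling stage, the forecaster concluded that the transition state would lie centrally between the two ends.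

The geometry comes before the energies. In the optimised reactant the methylene carbon and the peroxide oxygen stand at a C4-O7 distance of 1.41 Å at the reactant end of the path, and the saddle point has a C4-O7 distance of 2.02 Å at the transition state. For this breaking bond, the forecast of 2.00 Å for C4-O7 was 0.02 Å too short, which counts as a hit. The bond that closes toward the nitroso nitrogen shows an O7-N1 distance of 2.01 Å, against an O7-N1 distance of 1.48 Å at the product end of the path. The blind forecast of 1.90 Å for O7-N1 at the transition state was 0.11 Å too short, which counts as a hit. The third side of the ring goes from an N2-N1 distance of 1.34 Å at the reactant end of the path to an N2-N1 distance of 2.03 Å at the transition state.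

The height of the saddle point is the next question, and a convention is needed for it: what follows is electronic energy at ωB97M-V/def2-TZVP on geometries from B3LYP-D3(BJ)/def2-SVP in the gas phase wherever nothing else is named, with each barrier counted from the minimum at the reactant end of the path. Across the three functionals, keeping the structures of the saddle point and of the minima on both sides as B3LYP-D3(BJ)/def2-SVP gave them, the barrier in electronic energy above the minimum at the reactant end of the path in the gas phase is 55.4 kcal/mol at B3LYP-D3(BJ)/def2-SVP, 67.6 kcal/mol at M06-2X/def2-TZVP and 62.7 kcal/mol at ωB97M-V/def2-TZVP. As to the height, the blind forecast of 36.0 kcal/mol for the barrier in electronic energy above the minimum at the reactant end of the path at ωB97M-V/def2-TZVP//B3LYP-D3(BJ)/def2-SVP in the gas phase was 26.7 kcal/mol too low. The products are found at a reaction energy in electronic energy between the minima at the two ends of the path at ωB97M-V/def2-TZVP//B3LYP-D3(BJ)/def2-SVP in the gas phase that comes to 30.1 kcal/mol.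

There remains the question of where along the path the saddle point stands. For the quantities that speak to it, the bond orders are of Wiberg's kind, in the IAO basis and the charges are IAO charges, at B3LYP-D3(BJ)/def2-SVP. The calculation finds that N2-N1 has covered 70% of the way to its product bond order at the transition state, and that C4-O7 has covered 69% of the way to its product bond order. For the forming bond, O7-N1 has covered 44% of the way to its product bond order. The imine bond carries a bond order of 1.59 for C4-N2. Over the ring, on average the three forming and breaking bonds stand at 61% of their change in bond order. On the position of the saddle point, the blind forecast that the transition state would be central does not hold: this is a late transition state.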